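Question: which bonds change in the step `C1CCC(C[C@:2]2([Cl:8])[N:3]=[N:9]2)C1>>C1CCC(C[C:2][Cl:8])C1.[N:3]#[N:9]`, and what barrier does the calculation assign to it?

The step drawn here, read from left to right, is a loss of dinitrogen from a diazirine to a carbene.

The reacting carbon C2 of `[Cl:8][C:2]1(CC2CCCC2)[N:3]=[N:9]1` carries a chlorine atom, Cl8, and a methylene group, and that methylene group joins C2 to a cyclopentane ring, a five-membered ring of carbon atoms. C2 bears no hydrogen. It is also a member of a three-membered ring with N3 and N9, two nitrogen atoms that are joined to each other by a double bond as drawn and that carry no further substituent. No atom of the drawing bears a formal charge. Two bonds break: C2-N3 and C2-N9. The three-membered ring opens, and N3 and N9 make up the molecule `[N:3]#[N:9]`, in which N3-N9 rises to a triple bond. No new bond forms between atoms that were apart. The other product is `[Cl:8][C:2]CC1CCCC1`, in which C2 has two neighbours, Cl8 and the methylene carbon.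

The zero of every barrier is the reactant at its lowest located minimum; no structure was relaxed in a solvent model: each such model acts on the gas-phase geometries as they are; the level is B3LYP-D3(BJ)/def2-SVP throughout, and the kind of energy is electronic. The barrier of this step is 36.5 kcal/mol in a conductor-like polarizable continuum model of acetonitrile, 37.0 kcal/mol in the SMD (solvation model based on density) continuum model of acetonitrile: a change of +0.5 kcal/mol. In the class as counted, 105 steps, eight of ten shifts lie from +0.1 kcal/mol to +1.0 kcal/mol, around a median of +0.6 kcal/mol; this step is one of the counted; it lies within that span. Where a further step of this class comes in, to get the barrier in the SMD model of acetonitrile, add 0.6 kcal/mol to the one in the conductor-like model of acetonitrile; the margin that goes with the estimate is 0.5 kcal/mol, the farthest that the span runs from its median; the margin takes up the spread of the shift: how near a continuum model comes to a real solvent is another matter; at 0.5 kcal/mol the margin is over half of the median's 0.6 kcal/mol: the rule says which way the barrier shifts rather than how far. Worked through for this step, 36.5 kcal/mol plus 0.6 kcal/mol equals 37.1 kcal/mol, beside 37.0 kcal/mol computed in the SMD model of acetonitrile; the gap, 0.1 kcal/mol, lies inside the margin; had nothing been added, 0.5 kcal/mol would lie between the two.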